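`CC[O:1][C:7]1(CC2CCC2)[N:2]=[N:8]1`

C7-N2 and C7-N8 have to break in `CC[O:1][C:7]1(CC2CCC2)[N:2]=[N:8]1>>CC[O:1][C:7]CC1CCC1.[N:2]#[N:8]`: how high is the barrier of this step, and what margin belongs to an estimate of the barrier of a further step of its class?

As drawn, from left to right, this step is a loss of dinitrogen from a diazirine to a carbene.

The reactant is built on a three-membered ring of C7, N2 and N8, with a double bond drawn between N2 and N8. Each ring nitrogen is bonded to C7 and to the other nitrogen, and to nothing else. C7 has four bonds in the reactant: two to the ring nitrogens, one to O1 of an ethoxy group, and one to a methylene carbon that carries a cyclobutane ring. Two bonds break, C7-N2 and C7-N8, and the three-membered ring opens. No new bond is drawn between separate fragments. The product side holds two molecules. In dinitrogen, N2 and N8 are joined by a triple bond as drawn, and each nitrogen atom bears no other atom. In the carbene `CC[O:1][C:7]CC1CCC1`, C7 bears two bonds, one to O1 and one to the methylene carbon.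

The two barriers told here count from the reactant at its lowest located minimum; in this class one molecule passes through the saddle point; all at B3LYP-D3(BJ)/def2-SVP in the gas phase, the geometries and harmonic frequencies too. Vibrations keep half a quantum each even at absolute zero: the zero-point energy; its change on the way to the saddle point goes into the barrier. The electronic barrier of this step, 28.3 kcal/mol, becomes 26.4 kcal/mol with zero-point energy: the correction amounts to -1.9 kcal/mol. Four in five of 106 counted steps of the class show a correction from -2.4 kcal/mol to -1.7 kcal/mol, median -2.2 kcal/mol; this step's correction lies inside that range. A margin of 0.5 kcal/mol around the electronic barrier less 2.2 kcal/mol took in at least four in five of these steps: keep it for a further step. 28.3 kcal/mol less 2.2 kcal/mol leaves 26.1 kcal/mol; computed: 26.4 kcal/mol; the gap, 0.3 kcal/mol, lies inside the margin.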